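How much does it cost to carry `Fc1cc(F)cc(C[S@@H+:3][SiH2-:7])c1>>Fc1cc(F)cc(C[S:3][SiH3:7])c1` over its transition state? As drawn, from left to right, this step is a shift of a hydrogen from sulfur to silicon in the Lewis adduct of a silylene with a single thiol molecule, the second half of the insertion into the S-H bond, computed in the gas phase.

Read the left-hand structure from the ring outward. A benzene ring with two fluorine atoms carries a methylene group, and that methylene is bonded to S3. S3 bears the formal positive charge and holds three partners: the methylene carbon, H3 and Si7. Si7 bears the formal negative charge and, besides S3, holds two hydrogens of its own. On the right both formal charges are gone: S3 has two partners, and Si7 holds S3 and three hydrogens. One bond has to form, Si7-H3, and one has to break, S3-H3. No bond of the ring changes as drawn. The hydrogen moves between two atoms that are already bonded to each other, which leaves two questions open. Where does it stand at the transition state, and which of the two atoms gives up electrons as it moves?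

The optimised saddle point has 1.66 Å for Si7-H3 and 1.62 Å for S3-H3 at the transition state. The two ends of the move supply the reference, with S3-H3 at 1.36 Å at the reactant end of the path and Si7-H3 at 1.49 Å at the product end of the path.

For the bonds and atoms themselves, by bond order is meant the Wiberg bond order in the IAO basis, by charge the IAO charge, at B3LYP-D3(BJ)/def2-SVP. How far has each bond come? The calculation finds a bond order of 0.53 for Si7-H3 at the transition state and a bond order of 0.44 for S3-H3. At the transition state, Si7-H3 and S3-H3 are about equally far along, and the two forming and breaking bonds have made 57% of their change in bond order on average at the transition state. Where, then, does this point lie between the two ends? This is a central transition state. The Si7-S3 bond, drawn single on both sides, shows a bond order of 0.77 for Si7-S3 at the transition state.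

Now the electrons. Si7 goes from -0.06 e on Si7 at the reactant end of the path to 0.18 e on Si7 at the transition state. S3 goes from 0.21 e on S3 at the reactant end of the path to -0.03 e on S3 at the transition state. The migrating atom itself has 0.10 e on H3 at the reactant end of the path and 0.06 e on H3 at the transition state.

That leaves the cost. What follows is electronic energy at ωB97M-V/def2-TZVP on geometries from B3LYP-D3(BJ)/def2-SVP in the gas phase, with each barrier counted from the minimum at the reactant end of the path, wherever nothing else is named. The path runs in one stage. The climb comes out as a barrier that comes to 18.0 kcal/mol in electronic energy above the minimum at the reactant end of the path at ωB97M-V/def2-TZVP//B3LYP-D3(BJ)/def2-SVP in the gas phase. And where does the step end? It closes with a -47.2 kcal/mol reaction energy in electronic energy between the minima at the two ends of the path at ωB97M-V/def2-TZVP//B3LYP-D3(BJ)/def2-SVP in the gas phase.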